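Two bonds have to be made in `[CH:4]#[N+:7][S-:8].CS(=O)(=O)/[N:6]=[CH:5]/C>>CS(=O)(=O)[N:6]1[S:8][N:7]=[CH:4][C@H:5]1C`: C4-C5 forms from the terminal carbon of the three-atom chain to the carbon of the imine, and S8-N6 forms from the sulfur at the other end of that chain to the imine nitrogen. The imine nitrogen N6 carries the methylsulfonyl group, and the imine carbon C5 carries a methyl group. No bond breaks outright as drawn: C4-N7 goes from a triple to a double bond, and C5-N6 drops to a single bond. In the product the new ring has five members. As drawn, from left to right, this step is a 1,3-dipolar cycloaddition of a nitrile sulfide to an imine. This way round is computed here as a rival to the other one; whether partners of these two kinds take it in an experiment is not said here.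

How high is the saddle point between these structures? And how much does the quoted height depend on the kind of energy, on the level of theory and on the medium? Throughout, unless something else is named, an energy here is an electronic energy at ωB97M-V/def2-TZVP on geometries from B3LYP-D3(BJ)/def2-SVP in the gas phase, and a barrier is counted from the separated molecules. Taking the electronic energy as the starting point, the calculation gives a barrier of 13.1 kcal/mol in electronic energy above the separated molecules at ωB97M-V/def2-TZVP//B3LYP-D3(BJ)/def2-SVP in the gas phase.

The same saddle point now passes through the kinds of energy, one after the other. Counting the zero-point energy gives a barrier of 14.5 kcal/mol in electronic energy with zero-point energy above the separated molecules at ωB97M-V/def2-TZVP//B3LYP-D3(BJ)/def2-SVP in the gas phase. The enthalpy of activation is the difference in enthalpy between the saddle point and the reactants, the heat taken up on reaching the saddle point at constant pressure. In enthalpy, the step shows a barrier of 13.6 kcal/mol in enthalpy above the separated molecules at ωB97M-V/def2-TZVP//B3LYP-D3(BJ)/def2-SVP in the gas phase. In free energy, the harmonic treatment gives a barrier of 25.8 kcal/mol in free energy (harmonic, 1 atm) above the separated molecules at ωB97M-V/def2-TZVP//B3LYP-D3(BJ)/def2-SVP in the gas phase. The treatment of the low modes brings a barrier of 26.4 kcal/mol in free energy (low modes after Grimme, 1 atm) above the separated molecules at ωB97M-V/def2-TZVP//B3LYP-D3(BJ)/def2-SVP in the gas phase. A change of standard state then brings a barrier of 23.9 kcal/mol in free energy (harmonic, 1 M) above the separated molecules at ωB97M-V/def2-TZVP//B3LYP-D3(BJ)/def2-SVP in the gas phase, and beside it stands a barrier of 24.5 kcal/mol in free energy (low modes after Grimme, 1 M) above the separated molecules at ωB97M-V/def2-TZVP//B3LYP-D3(BJ)/def2-SVP in the gas phase.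

Next the geometries stay fixed and the level of theory changes. Side by side, on the geometries optimised at B3LYP-D3(BJ)/def2-SVP, the saddle point's and those of the minima on both sides, the barrier in electronic energy above the separated molecules in the gas phase comes to 6.9 kcal/mol at B3LYP-D3(BJ)/def2-SVP, 14.1 kcal/mol at M06-2X/def2-TZVP, 15.0 kcal/mol at ωB97X-D/6-311+G(d,p), 15.5 kcal/mol at ωB97X-D/def2-TZVP and 13.1 kcal/mol at ωB97M-V/def2-TZVP. Against the geometry's own level, in electronic energy in the gas phase, the change from B3LYP-D3(BJ)/def2-SVP to M06-2X/def2-TZVP//B3LYP-D3(BJ)/def2-SVP raises the barrier, counted from the separated molecules, by 7.2 kcal/mol. In the same comparison, in electronic energy in the gas phase, the change from B3LYP-D3(BJ)/def2-SVP to ωB97X-D/6-311+G(d,p)//B3LYP-D3(BJ)/def2-SVP raises the barrier, counted from the separated molecules, by 8.1 kcal/mol, and in electronic energy in the gas phase, the change from B3LYP-D3(BJ)/def2-SVP to ωB97X-D/def2-TZVP//B3LYP-D3(BJ)/def2-SVP raises the barrier, counted from the separated molecules, by 8.6 kcal/mol.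

Solvent enters last, through continuum models of two media. For one medium, going from the gas phase to a conductor-like polarizable continuum model of acetonitrile at B3LYP-D3(BJ)/def2-SVP, in electronic energy, raises the barrier, counted from the separated molecules, by 3.0 kcal/mol, and going from the gas phase to the SMD (solvation model based on density) continuum model of acetonitrile at B3LYP-D3(BJ)/def2-SVP, in electronic energy, raises the barrier, counted from the separated molecules, by 3.0 kcal/mol. For the other, going from the gas phase to a conductor-like polarizable continuum model of toluene at B3LYP-D3(BJ)/def2-SVP, in electronic energy, raises the barrier, counted from the separated molecules, by 1.7 kcal/mol, and going from the gas phase to the SMD (solvation model based on density) continuum model of toluene at B3LYP-D3(BJ)/def2-SVP, in electronic energy, raises the barrier, counted from the separated molecules, by 2.2 kcal/mol.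

The remaining question is where the step leads, and the answer is the ring `C[C@@H]1C=NSN1S(C)(=O)=O`. The step has a reaction energy in electronic energy between the minima at the two ends of the path at B3LYP-D3(BJ)/def2-SVP in the gas phase that comes to -17.6 kcal/mol. It also has a reaction energy in electronic energy between the minima at the two ends of the path at ωB97M-V/def2-TZVP//B3LYP-D3(BJ)/def2-SVP in the gas phase that comes to -27.2 kcal/mol.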